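Bonds to make and break in `CC(C)(C)[C:7](/[CH:5]=[CH:9]\[O:6][SiH:2](C)C)=[O:8]>>CC(C)(C)/[C:7](=[CH:5]/[CH:9]=[O:6])[O:8][SiH:2](C)C`: O8-Si2 forms, O6-Si2 breaks. Those two are the whole list of bonds that appear or vanish outright, and both involve Si2. So the dimethylsilyl group changes oxygen, from O6 to O8.

Note for later: nothing else leaves or arrives. Si2 keeps its hydrogen and its two methyl groups on both sides of the arrow, the tert-butyl group stays on C7, and C5 and C9 each keep their hydrogen. One molecule goes in, one comes out, both neutral, same atoms: two isomers.

Now the chain between the two oxygens: O8, C7, C5, C9, O6, five atoms in a row. On the left of the arrow it carries a ketone at C7 and a carbon-carbon double bond between C5 and C9, drawn with C7 and O6 on the same side, and O6 is the silyl ether oxygen on C9. On the right C9 is an aldehyde carbon with O6 as its carbonyl oxygen, and O8 is the silyl ether oxygen on C7.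

Valence does the bookkeeping from here. O6 gives up Si2 and takes a second bond to C9, so C9-O6 rises to a double bond. C9 has no room for that and its old double bond, so C5-C9 drops to a single bond. C5 then needs a new partner for its spare valence, so C7-C5 rises to a double bond. C7 in turn has to shed one, so O8-C7 drops to a single bond, and the valence freed at O8 goes to Si2. Each double bond shifts one position along the chain.

The drawing gives the list of changes and leaves open the height of the saddle point between the two structures. How high is it?

Each number in a solvent rests on single points at the gas-phase geometries, in electronic energy at B3LYP-D3(BJ)/def2-SVP, and is set against the gas phase; the barrier is counted from the minimum at the reactant end of the path; up to 0.5 kcal/mol counts as about the same. The calculation gives this silyl transfer a barrier of 8.2 kcal/mol in the gas phase. For acetonitrile, the conductor-like model lowers the barrier by 0.8 kcal/mol; SMD lowers it by 1.0 kcal/mol. For toluene, the conductor-like model lowers the barrier by 0.4 kcal/mol; SMD lowers it by 0.4 kcal/mol: both count as about the same as in the gas phase. Acetonitrile and toluene leave the barrier about where the other does, 0.4 kcal/mol apart, both in the conductor-like model. By charge is meant the IAO charge. The labelled atoms as drawn are O6, O8, Si2, C5, C7 and C9: O8-Si2 forms, O6-Si2 breaks, C7-C5 and C9-O6 rise to double bonds, and O8-C7 and C5-C9 drop to single bonds. Signs aside, the labelled atoms bear about as much charge at the transition state as at the reactant end of the path. In every 100 steps computed alike whose labelled atoms bear about as much charge, signs aside, at the transition state, acetonitrile in the conductor-like model lowers the barrier in 46, raises it in 18 and leaves it about the same in 36: this step belongs to the 46 with the lower barrier; in SMD acetonitrile lowers this step's barrier.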